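Read from `Clc1cccc(-c2cccc[n:1]2)c1.[CH2:7]1[O:5][O:9]1>>Clc1cccc(-c2cccc[n+:1]2[O-:5])c1.[CH2:7]=[O:9]`, one bond has to form, N1-O5, and two have to break, O5-O9 and O5-C7. As drawn, from left to right, this step is an oxidation of a pyridine at nitrogen to its N-oxide by a dioxirane. The left side holds two molecules. The first, `Clc1cccc(-c2cccc[n:1]2)c1`, is a pyridine ring joined through a single carbon-carbon bond to a benzene ring, and both rings have six members. N1 is the ring nitrogen of the pyridine; it carries no hydrogen and no formal charge. Of the two ring carbons bonded to N1, one bears the chlorophenyl group and the other bears a hydrogen. On the benzene ring, the chlorine stands meta to the bond between the rings. The second molecule, `[CH2:7]1[O:5][O:9]1`, is the dioxirane, a three-membered ring. Its ring atoms are C7, O5 and O9, with C7 a methylene carbon bearing two hydrogens. The right side holds two molecules as well. O5 passes from the dioxirane to N1, and in `[O-:5][n+:1]1ccccc1-c1cccc(Cl)c1` it is bonded to N1 alone. N1 there has three bonded neighbours, O5 and its two ring carbons. The drawing gives N1 a formal positive charge and O5 a formal negative charge. The second product, `[CH2:7]=[O:9]`, is formaldehyde, built from C7, O9 and the two hydrogens of the methylene group. O9-C7 rises to a double bond, and the three-membered ring is gone. By reaction energy is meant the difference between the separate, relaxed molecules of the two sides; the energies are electronic, in the gas phase; both levels are run on one set of geometries, from B3LYP-D3(BJ)/def2-SVP. For this step the calculation gives a reaction energy of -32.0 kcal/mol at B3LYP-D3(BJ)/def2-SVP and of -25.3 kcal/mol at ωB97M-V/def2-TZVP; the shift is +6.7 kcal/mol. Among the 36 steps counted for this class, the median shift is +6.8 kcal/mol and eight of ten fall between +6.2 kcal/mol and +7.7 kcal/mol; not among those counted, this step lies inside that span. Given a further step of the class, add 6.8 kcal/mol to the value at B3LYP-D3(BJ)/def2-SVP, and the result estimates that step's reaction energy at ωB97M-V/def2-TZVP, allowing 0.9 kcal/mol (how far that span reaches from its median); the margin is on the shift between the two levels alone, not on how accurate either level is. Worked on this step, -32.0 kcal/mol plus 6.8 kcal/mol makes -25.2 kcal/mol, against -25.3 kcal/mol at ωB97M-V/def2-TZVP, a gap of 0.1 kcal/mol, inside the margin; without the median shift the two values lie 6.7 kcal/mol apart.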